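`C[Si](C)(C)[C:1](=[CH2:5])[CH-:3][N+:9]#[C:8]C`

You have a methyl group on C8 and a trimethylsilyl group on C1, the carbon next to the methylene end C5, in the step as drawn: `C[Si](C)(C)[C:1](=[CH2:5])[CH-:3][N+:9]#[C:8]C>>C[Si](C)(C)[C:1]1=[CH:3][N:9]=[C:8](C)[CH2:5]1`. As drawn, from left to right, this step is a 1,5-electrocyclisation of a C-vinyl nitrile ylide. What is the molecule on the left? It is an open chain with two formal charges: the negative one on C3, which carries one hydrogen, and the positive one on N9, which is triply bonded to C8. The other end of the chain is the double bond C1-C5. And the molecule on the right? It is a neutral ring of five atoms, four carbons and one nitrogen. Which bond is new? C8-C5 forms, and it joins the two ends of the chain. Which bond is gone? None, as drawn. What changes instead is the drawn bond order. C1-C5 drops to a single bond, and C3-C1 rises to a double bond. C8-N9 is drawn triple on the left and double on the right. What do the ends of the new bond carry? C5 has two hydrogens, and it is the one carbon of the ring outside both double bonds of the product, C3-C1 and C8-N9. Each reaction energy is the difference between the reactant and the product, each at its lowest located minimum: what the product side has, less what the reactant side has; energies, geometries and harmonic frequencies alike come from B3LYP-D3(BJ)/def2-SVP, gas phase; the class is one in which one molecule becomes another. The correction of this step is +1.8 kcal/mol: its reaction energy is -42.3 kcal/mol in electronic energy and -40.5 kcal/mol with zero-point energy. Every vibration keeps some energy even at absolute zero, its zero-point energy; as many molecules leave as entered, and what changes is how stiff the vibrations are. Class aside, over 14,077 computed steps in which one molecule becomes another, none larger than 26 non-hydrogen atoms, the corrections have their median at 0.0 kcal/mol; -0.9 kcal/mol to +1.8 kcal/mol holds four in five; without a class to go by, the estimate is the electronic reaction energy itself, give or take 1.8 kcal/mol. The 99 steps counted for this class have their median correction at +1.9 kcal/mol, and four in five of the corrections lie between +1.6 kcal/mol and +2.1 kcal/mol; this step lies inside that range. For a further step of the class: add 1.9 kcal/mol to its electronic reaction energy to obtain the one with zero-point energy; margin 0.3 kcal/mol (how far that range reaches from its median); neither margin says how accurate a reaction energy is at this level: each measures the spread of the correction. On this step the coarser rule adds nothing: -42.3 kcal/mol against -40.5 kcal/mol computed, 1.8 kcal/mol apart, inside the coarser rule's margin of 1.8 kcal/mol. With the class's median instead, -42.3 kcal/mol plus 1.9 kcal/mol makes -40.4 kcal/mol, 0.1 kcal/mol away from the computed -40.5 kcal/mol, inside the class's margin of 0.3 kcal/mol; the nearer estimate is the class's. This step's electronic reaction energy is better taken from ωB97M-V/def2-TZVP, which on the same geometries gives -52.1 kcal/mol.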